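`C[C:1](=[CH2:9])[CH2:4][S@@:2](C)=[O:7]`

Notes to self on the five-membered ring at the saddle point: the reacting atoms C9, C1, C4, S2 and O7 make up that ring, and every bond that changes lies in it. The step is `C[C:1](=[CH2:9])[CH2:4][S@@:2](C)=[O:7]>>C[C:1]([CH2:9][O:7][S:2]C)=[CH2:4]`. Reading the reactant `C[C:1](=[CH2:9])[CH2:4][S@@:2](C)=[O:7]`: S2 carries a methyl group, the oxygen O7 and the methylene C4. C4 is joined to C1, and C1 bears a methyl group and the terminal methylene C9. In the product `C[C:1]([CH2:9][O:7][S:2]C)=[CH2:4]` the oxygen sits between C9 and S2. So C9-O7 forms and C4-S2 breaks. C1-C4 rises to a double bond, and C9-C1 and S2-O7 drop to single bonds. The allyl unit has swapped ends, and the sulfur has gone from carbon-bound to oxygen-bound.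

The saddle point and the minima on both sides were optimised at B3LYP-D3(BJ)/def2-SVP; the other levels are single points on those geometries. Convention for what comes next: unless something else is named, an energy here is an electronic energy at B3LYP-D3(BJ)/def2-SVP in the gas phase, and a barrier is counted from the reactant at its lowest located minimum.

How high is the climb at the geometry's own level, and where does the product land? The calculation gives a barrier of 15.2 kcal/mol in electronic energy above the reactant at its lowest located minimum at B3LYP-D3(BJ)/def2-SVP in the gas phase. For the two sides it gives a reaction energy of -9.6 kcal/mol in electronic energy between the separate, relaxed molecules of the two sides at B3LYP-D3(BJ)/def2-SVP in the gas phase.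

How much does the number move when the level changes? Same functional and basis set, with the dispersion term left off: going from B3LYP-D3(BJ)/def2-SVP to B3LYP/def2-SVP//B3LYP-D3(BJ)/def2-SVP, in electronic energy in the gas phase, moves the barrier, counted from the reactant at its lowest located minimum, by 0.7 kcal/mol, which counts as about the same. The calculation puts the product side there at a reaction energy of -11.2 kcal/mol in electronic energy between the separate, relaxed molecules of the two sides at B3LYP/def2-SVP//B3LYP-D3(BJ)/def2-SVP in the gas phase.

Next, the dispersion term kept and the other basis set: going from B3LYP-D3(BJ)/def2-SVP to B3LYP-D3(BJ)/def2-TZVP//B3LYP-D3(BJ)/def2-SVP, in electronic energy in the gas phase, raises the barrier, counted from the reactant at its lowest located minimum, by 7.1 kcal/mol. For the two sides the calculation gives a reaction energy of 3.8 kcal/mol in electronic energy between the separate, relaxed molecules of the two sides at B3LYP-D3(BJ)/def2-TZVP//B3LYP-D3(BJ)/def2-SVP in the gas phase.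

Then the other functional: going from B3LYP-D3(BJ)/def2-SVP to M06-2X/def2-TZVP//B3LYP-D3(BJ)/def2-SVP, in electronic energy in the gas phase, raises the barrier, counted from the reactant at its lowest located minimum, by 12.7 kcal/mol. The calculation gives a reaction energy of -0.3 kcal/mol in electronic energy between the separate, relaxed molecules of the two sides at M06-2X/def2-TZVP//B3LYP-D3(BJ)/def2-SVP in the gas phase.

All four barriers side by side for later look-up: with the saddle point and the minima on both sides kept as optimised at B3LYP-D3(BJ)/def2-SVP, the barrier in electronic energy above the reactant at its lowest located minimum in the gas phase comes to 16.0 kcal/mol at B3LYP/def2-SVP, 22.3 kcal/mol at B3LYP-D3(BJ)/def2-TZVP, 28.0 kcal/mol at M06-2X/def2-TZVP and 15.2 kcal/mol at B3LYP-D3(BJ)/def2-SVP. Outside that comparison, ωB97M-V/def2-TZVP, which benchmarks usually find more accurate, gives this step a barrier of 28.7 kcal/mol and a reaction energy of +1.8 kcal/mol on the same geometries. In solution an allylic sulfoxide is as a rule more stable than its sulfenate, so that rearrangement usually runs slightly uphill.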